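The part that moves in case A, `[F:1][c:5]1c(F)c(c(F)[c:3]([c:2]1-[c:8]1[c:4]([O:6]C)ccc[cH:7]1)F)NC(=O)c1ccsc1C(O)=O`, is the bond C8-C2, a single bond between a pair of benzene rings. The structures and energies come from OrbMol v2, a neural network potential. On the ring holding C2, the carbon opposite the axis carries an amide nitrogen, and the amide carbonyl leads to a thiophene ring that bears a carboxylic acid group on the neighbouring carbon. Around C8-C2 of case A, C3 bears a fluorine, C5 bears a fluorine, C4 bears a methoxy group and C7 bears a hydrogen.

In case B, `[n:12]1sc2c(Cl)c(OCC(=O)O)c[cH:13][c:9]2[c:14]1-[c:16]1[cH:10]ccc[c:15]1F`, the axis is C14-C16. It joins the isothiazole ring of a benzisothiazole, where C14 sits between N12 and C9, to a fluorophenyl ring. The fused benzene ring carries a chlorine atom and an oxyacetic acid chain, both on the far side of the molecule from C16. Next to the axis of case B, C15 bears a fluorine, C10 bears a hydrogen, C9 belongs to a fused ring and N12 is bare.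

In case C, `n1(cc(c(=O)c2c1[c:24]([c:20](-[n:22]1[cH:23]nc3[c:18]1[cH:21]ccc3)[c:19](c2)F)[F:17])C(O)=O)CC`, the axis is N22-C20, and it ties the nitrogen of a benzimidazole to the benzene ring of a quinolone. That quinolone carries an ethyl group on its ring nitrogen, a ketone and a carboxylic acid group, all away from the axis. Next to the axis of case C, C18 belongs to a fused ring, C23 bears a hydrogen, C19 bears a fluorine and C24 bears a fluorine.

In each the step is the passage of two linked aromatic rings through a common plane. Start and end carry the same drawing, and every bond survives the turn. How do the barriers rank?

To answer, follow each axis through the turn, edge by edge. The twist of one ring against the other of case A is about 60° at the start, 1° in the transition state and about 60° at the end. In the flat form of case A C4 lines up with C5, and C7 with C3. Where C4 of case A passes C5, the nearest approach is O6···F1 at 2.33 Å. Here O6 is the methoxy oxygen on C4, and F1 is the fluorine on C5.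

At the start the twist about C14-C16 of case B is about 55°, at the saddle point 0°, at the end about 55°. In the flat form of case B C9 lines up with C10, and N12 with C15. Where C9 of case B passes C10, H13···H10 closes to 1.74 Å at the transition state. Here H10 sits on C10, and H13 sits on the ring carbon next to C9.

The twist of one ring against the other of case C moves from about 60° through 2° in the transition structure to about 60°. In the flat form of case C C18 lines up with C24, and C23 with C19. On the edge where C18 of case C faces C24, the closest contact at the transition state is H21···F17 at 1.93 Å. Here H21 sits on the benzene carbon next to C18, and F17 sits on C24.

With those contacts read off, the energies can be laid out. The zero is the starting form, with gas-phase electronic energy. The profiles contain a saddle point 6.3 kcal/mol above the start for case B and a saddle point 14.9 kcal/mol above the start for case C. The remaining profile contains a saddle point 20.2 kcal/mol above the start for case A. A single starting conformer stands behind each barrier. End minus start of case B is 0.0 kcal/mol, too little to call one the lower. The barriers rise in the order case B, case C, case A. The end minus the start of case C comes to 0.2 kcal/mol, and the two count as level. Each molecule has one computed transition state here, and more may exist. The end of case A lies at 0.1 kcal/mol against the start, which counts as level. The molecules differ in more than the groups next to the axis. The thiophene acid of case A, the oxyacetic acid chain of case B and the quinolone acid of case C all lie on those remote parts of the drawings. The potential stands in for ωB97M-V in def2-TZVPD.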